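Unchanged on both sides of this step is the organic frame: a phenyl ring joined through an amine to a cyclohexenone ring, which carries a methyl group and a methyl ester. A model answer begins by setting that frame in the drawing and then reads what sits on the metal: `[Ni:1]([CH2:3][CH2:5]c1ccccc1NC1C[C@@H](C)[C@@H](C(=O)C=1)C(=O)OC)([Cl:4])<-[P:6](c1ccccc1)(C)C>>[NiH:1]<-1([Cl:4])(<-[P:6](C)(C)c2ccccc2)<-[CH2:3]=[CH:5]1c1c(cccc1)NC1C[C@H]([C@H](C(=O)OC)C(C=1)=O)C`. Arrows in the drawing mark atoms through which ligands lend electrons to the metal, and neighbouring carbons with arrows are held side-on as one unit. What happens here is the loss of a beta hydrogen from a nickel alkyl to the metal. As drawn, Ni1-H5 forms, and C5-H5 breaks; C5 joins Ni1 as part of the bound alkene. Before the step, C3 is the alkyl carbon on Ni1, and C5, which carries the aminophenyl ring, is bonded to C3. The ligands of Ni1 at the start include dimethylphenylphosphine and chloride. At the start H5 and C5 are held by Ni1 in an agostic contact, which the drawing omits. Energies and structures stem from the neural network potential OrbMol v2. All three points were computed with paired spins, as a singlet. This is one step of the cycle, from a complex taken as formed. On Ni1, C3 lies opposite P6 at the start and the former H5 opposite Cl4 at the end; rearranged forms were not examined.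

The forecaster had the structures, the type of step, the method and a remark on the start, but no number. The forecaster read the complex as a neutral nickel alkyl with H5 already leaning onto Ni1, and reasoned that little reorganisation remained, as C5-H5 had only to stretch while the contact to the metal tightened. It judged that the compact orbitals of nickel and that contact pointed to a small barrier. It judged the pairing of C3 with P6 uncomfortable for two strong donors, which lifted the form before the step and trimmed the barrier, while chloride, a weak partner for H5, left room for the developing hydride. It reasoned that the aryl ring on C5 promised conjugation in the forming double bond, yet that its bulk and the amino group beside it might twist the ring and limit that gain. Any contact between the amine hydrogen and chloride, it reasoned, was available at either end and largely cancelled. The forecaster expected that trading a carbon-hydrogen bond for a weaker metal-hydrogen bond and a side-on alkene hold made the step mildly uphill, with the saddle point only a little above the end and fairly late. It therefore placed Ni1-H5 in the transition structure between its agostic and hydride lengths, nearer the hydride.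

How far has the transfer gone at the outset? Before the step C5-H5 is 1.20 Å. Before the step Ni1-C5 reads 2.14 Å, and Ni1-C3 is 1.87 Å before the step and 1.99 Å in the transition state. Where does the hydrogen stand during the transfer? Ni1-H5 measures 1.44 Å in the transition state, against 1.67 Å before the step and 1.45 Å after the step. For Ni1-H5 in the transition structure the forecast was 1.50 Å, 0.06 Å too long. The saddle-point length of C5-H5 is left out, as the method fixes it less well. What happens to the carbon pair that becomes the alkene? Before the step C3-C5 is 1.48 Å, at the saddle point 1.39 Å, after the step 1.35 Å. How do the remaining ligands respond? Ni1-P6 is 2.19 Å at the saddle, against 2.26 Å before the step and 2.13 Å after the step, and at the transition state Ni1-Cl4 is 2.22 Å; it is 2.16 Å before the step and 2.24 Å after the step.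

The energies complete the answer. OrbMol v2 was fitted to ωB97M-V/def2-TZVPD, and a small network taught at that level on similar steps corrected its electronic energies. Zero-point energy is not part of the electronic energies, while a hydrogen moves in this step. Gas-phase electronic energy is meant, counted from the starting form, save where noted. The step has to cross a 4.8 kcal/mol barrier in electronic energy. The barrier rests on one starting conformer. On the barrier in electronic energy the forecaster said 6.0 kcal/mol, which is 1.2 kcal/mol too high. The step ends 1.2 kcal/mol above its start in electronic energy. On the end minus the start in electronic energy the forecaster offered 3.0 kcal/mol, which is 1.8 kcal/mol too high. The step also carries a free energy barrier of 4.3 kcal/mol at 298 K and one atmosphere (Grimme's treatment of low modes). The thermal terms were taken from the potential without the correction. In free energy at 298 K, the end minus the start is 0.2 kcal/mol.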